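Five atoms make up the ring in which the bonds change, and the reaction as drawn names them: `CC(C)/[CH:9]=[S+:2]/[O-:6].C[C:1](C(=O)C(F)(F)F)=[CH2:8]>>CC(C)[C@@H:9]1[S:2][O:6][CH2:8][C@@:1]1(C)C(=O)C(F)(F)F`. Take nothing on trust here but the labels. C9, S2 and O6 belong to the sulfine `CC(C)/[CH:9]=[S+:2]/[O-:6]`, with S2 in the middle, joined to C9 and to O6. C1 and C8 are the two alkene carbons of `[CH2:8]=[C:1](C)C(=O)C(F)(F)F`. The step drawn here, read from left to right, is a 1,3-dipolar cycloaddition of a sulfine (a thiocarbonyl oxide) to an alkene. C9 carries an isopropyl group and one hydrogen. C1 carries a methyl group and the trifluoroacetyl group, and C8 is a methylene end. Two bonds form, C9-C1 and O6-C8, and these close the ring of C9, S2, O6, C8 and C1. C1-C8 drops to a single bond. C9-S2 drops to a single bond.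

The drawing stops there. It leaves open where the transition state lies, what barrier belongs to it, and how the two new bonds share the path. Only the calculation can speak to those, and its terms need stating. Terms first: energies are given in electronic energy at B3LYP-D3(BJ)/def2-SVP in the gas phase, unless something else is named, and a barrier is counted from the complex of the two partners. Also, by bond order is meant the Wiberg bond order in the IAO basis.

Now the atoms that must join. How far apart do C9 and C1 stand, and O6 and C8? 2% into the stretch of the path in which the bonds change, the electronic energy at B3LYP-D3(BJ)/def2-SVP in the gas phase stands at 3.9 kcal/mol above the complex of the two partners; C9-C1 is 2.92 Å long (bond order 0.04), O6-C8 is 2.43 Å long (0.11).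

Where on the path, then, does the transition state lie? The transition state comes at 40% of the stretch of the path in which the bonds change. Is that position early or late, judged by the bonds? Judged by how far the bond changes have come, the transition state is early. How high is the pass? The calculation finds an 11.4 kcal/mol barrier in electronic energy above the complex of the two partners at B3LYP-D3(BJ)/def2-SVP in the gas phase. A second opinion comes as a 20.5 kcal/mol barrier in electronic energy above the complex of the two partners at ωB97M-V/def2-TZVP//B3LYP-D3(BJ)/def2-SVP in the gas phase.

Do C9-C1 and O6-C8 change together, or one after the other? Along the path C9-C1 lags behind O6-C8. Where does each of the two bonds reach the middle of its change? O6-C8 reaches half of its change at 39% of the stretch of the path in which the bonds change, and C9-C1 reaches half of its change at 65% of that stretch. The path has a single stage.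

Look again at C9-C1 and O6-C8: what lengths and bond orders do they show further along? 51% into the stretch of the path in which the bonds change, the electronic energy at B3LYP-D3(BJ)/def2-SVP in the gas phase stands at 9.4 kcal/mol above the complex of the two partners; C9-C1 is 2.50 Å long (bond order 0.31), O6-C8 is 1.64 Å long (0.73). The point at 51% of that stretch is not the path's end: its energy stands 33.4 kcal/mol above the minimum at the product end of the path. The step comes to a -24.0 kcal/mol reaction energy in electronic energy between the minima at the two ends of the path at B3LYP-D3(BJ)/def2-SVP in the gas phase. The path computed for this step runs through the exo saddle point. The def2-SVP basis is too small for the bonds of oxidised sulfur. This step's reaction energy is better taken from ωB97M-V/def2-TZVP, which on the same geometries gives -20.7 kcal/mol.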